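`C[C:1](C)=[N+:7](C1CCCC1)[BH3-:9]`

What happens to the hydrogen shift from boron to carbon when the cyclopentyl group on nitrogen is replaced by a cyclopropyl group?

Let us begin with that one change: the group on N7, and nothing else. The cyclopentyl group is a ring of five carbons, the cyclopropyl group a ring of three. The two reactants are `C[C:1](C)=[N+:7](C1CCCC1)[BH3-:9]` and `C[C:1](C)=[N+:7](C1CC1)[BH3-:9]`. Everything outside that ring is shared by the two.

Now read the step off the drawing, taking the cyclopentyl member: `C[C:1](C)=[N+:7](C1CCCC1)[BH3-:9]>>C[CH:1](C)[N:7](C1CCCC1)[BH2:9]`. H9 sits on B9 at the start and on C1 at the end. H9-C1 forms, B9-H9 breaks, and C1-N7 drops to a single bond. In the reactant, N7 bears a positive formal charge and B9 a negative one; the product `BN(C(C)C)C1CCCC1` is drawn with no formal charges. The cyclopropyl member ends as `BN(C(C)C)C1CC1`.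

Where does the varied ring stand relative to all this? It hangs on N7, and N7 is bonded to both C1 and B9, the two atoms between which H9 travels. N7 keeps its three neighbours throughout. The change sits on an atom that gains and loses no neighbour, next to both atoms that do.

Three questions open up here. How high is the barrier in each member? What do the two transition states look like at the bonds that change? Where does each step end?

For the energies below, the level is ωB97M-V/def2-TZVP//B3LYP-D3(BJ)/def2-SVP in the gas phase, the energies are given in electronic energy and a barrier is counted from the reactant at its lowest located minimum, unless something else is named. On the barrier, going from the cyclopropyl member to the cyclopentyl member raises the barrier in electronic energy above the reactant at its lowest located minimum at ωB97M-V/def2-TZVP//B3LYP-D3(BJ)/def2-SVP in the gas phase by 1.3 kcal/mol, from 23.8 kcal/mol to 25.1 kcal/mol.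

Now to the transition states, one bond at a time. The hydrogen arrives at C1, the atom that carries the two methyl groups, and H9-C1 is the bond to look at now. H9-C1 at the transition state of the cyclopentyl member, 1.94 Å, is longer than that bond at the transition state of the cyclopropyl member, 1.90 Å. Then comes B9-H9, the bond that breaks, and with it the question of how the two bonds share out their change. By bond order is meant the Wiberg bond order in the IAO basis, at B3LYP-D3(BJ)/def2-SVP. The two members are about the same in the B9-H9 distance, the mean share of their change in bond order that the two forming and breaking bonds have made and the synchronicity, all at the transition state. For the position of the transition state, the transition state is early in both members.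

The end of the step is the third question. The reaction energy in electronic energy between the reactant and the product, each at its lowest located minimum at ωB97M-V/def2-TZVP//B3LYP-D3(BJ)/def2-SVP in the gas phase for the cyclopentyl member, -22.5 kcal/mol, is higher than that for the cyclopropyl member, -24.0 kcal/mol. Finally, the two barriers again: the barrier in electronic energy above the reactant at its lowest located minimum at B3LYP-D3(BJ)/def2-SVP in the gas phase for the cyclopropyl member, 25.4 kcal/mol, is lower than that for the cyclopentyl member, 26.9 kcal/mol.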